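In `C/[N:8]=[C:7](\C)[N:9](O)[C:5](C)=O>>C[N:8]([C:5](C)=O)/[C:7](C)=[N:9]/O`, the bond to be made is C5-N8 and the bond to be broken is N9-C5. In this step a carbon-nitrogen bond forms, a carbon-nitrogen bond breaks, a carbon-nitrogen single bond becomes a double bond and a carbon-nitrogen double bond becomes a single bond; the steps of its class, steps that start from one molecule, taken from two public data sets and computed anew, all share this pattern of bonds between the same elements. Of a structure only the changing bonds, and which of them have an atom in common, decide on membership; 9 non-hydrogen atoms is the largest member's size. The reactant is one open-chain molecule, an amidine built on C7, and the product is an isomer of it; neither carries a formal charge. C7 bears a methyl group, a double bond to N8 and a single bond to N9. N8 bears a methyl group of its own. N9 bears a hydroxyl group and an acetyl group, attached through C5, the carbonyl carbon, which also holds the carbonyl oxygen and a methyl group. As drawn, C5 and N8 are linked through N9 and C7, so the new bond joins atoms that stand three bonds apart. The acetyl group passes from one nitrogen of the amidine to the other. In the same step, N9-C7 rises to a double bond and C7-N8 drops to a single bond. At the saddle point the reacting atoms C5, N8, C7 and N9 form a ring of four atoms. New in the product are an amide linkage at N8, which now bears the acetyl group, a methyl group and C7, and an oxime unit at N9, which now bears the hydroxyl group and a double bond to C7. Both barriers are electronic energies in the gas phase, counted from the minimum at the reactant end of the path, on geometries from B3LYP-D3(BJ)/def2-SVP. The barrier of this step: 23.9 kcal/mol at M06-2X/def2-TZVP; 22.2 kcal/mol at ωB97M-V/def2-TZVP; the move, -1.7 kcal/mol. That move has a median of -1.7 kcal/mol in its class (83 steps computed alike) and runs from -2.7 kcal/mol to -1.2 kcal/mol in eight of ten: this step lies inside that span. The rule to carry over to a next step of this class computed alike: barrier at M06-2X/def2-TZVP plus the class's median gives the barrier at ωB97M-V/def2-TZVP, within 1.0 kcal/mol for eight of ten or more of the steps counted. Left as it stands, this step's 23.9 kcal/mol at M06-2X/def2-TZVP lies 1.7 kcal/mol from its barrier at ωB97M-V/def2-TZVP; adding the median gives 22.2 kcal/mol and leaves 0.0 kcal/mol: within the allowance. This step is one of the 83 steps counted.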